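The bonds to be made and broken go by the atom labels in `COC/[C:8]([CH:3]=[CH2:6])=[CH:2]/[C:5](C)=[C:9]=O>>COC[C:8]1=[CH:3][CH2:6][C:9](=O)[C:5](C)=[CH:2]1`. The step drawn here, read from left to right, is a six-electron ring closure of a dienylketene to a cyclohexa-2,4-dienone. The left side is one open chain. C9 is the ketene carbon, double-bonded to C5 and to the oxygen. C5 bears a methyl group and is joined to C2 by the single bond C5-C2. C2 carries one hydrogen and is double-bonded to C8. C8 bears a methoxymethyl group and a vinyl arm, in which C3, with one hydrogen, is double-bonded to the methylene end C6, with two hydrogens. As drawn, the vinyl arm and the arm ending in C9 stand on the same side of the C2-C8 double bond. The right side is also one molecule, a ketone with a ring of six carbons: C8, C3, C6, C9, C5 and C2. C9 is its carbonyl carbon. The one new bond is C9-C6, and it closes that ring. No bond is lost outright. C9-C5 drops to a single bond, C2-C8 drops to a single bond, and C3-C6 drops to a single bond. C5-C2 rises to a double bond, and C8-C3 rises to a double bond. A single level serves throughout, B3LYP-D3(BJ)/def2-SVP in the gas phase, for geometries and harmonic frequencies too; a reaction energy here is the product side's energy less the reactant side's, taken between the reactant and the product, each at its lowest located minimum; the class is one in which one molecule becomes another; free energies are for ideal gases at 298.15 K, each species at 1 atm. For this step the calculation gives a reaction energy of -30.4 kcal/mol in electronic energy and of -27.8 kcal/mol in free energy: its correction is +2.6 kcal/mol. By itself the entropy term is +2.0 kcal/mol: no molecule is gained or lost, so little free motion is traded for vibration or back; the remaining +0.6 kcal/mol of the correction comes from zero-point energy and thermal enthalpy. Leaving the class aside and counting all 14,077 computed steps in which one molecule becomes another, none larger than 26 non-hydrogen atoms, 0.0 kcal/mol is the median correction, and from -1.7 kcal/mol to +2.8 kcal/mol lie four in five; for a step whose class is not counted, that gives: the electronic reaction energy as it stands, margin 2.8 kcal/mol. +3.4 kcal/mol is the median correction of 127 counted steps of this one class; four in five of them lie from +2.6 kcal/mol to +4.3 kcal/mol; this step lies at the lower end of that range. The finer rule puts the reaction energy in free energy of a further step of the class at its electronic reaction energy plus 3.4 kcal/mol, margin 0.9 kcal/mol, that range's farthest reach from its median; the two margins come from how far the corrections scatter; the error of the level itself is in neither. This step by the coarser rule: -30.4 kcal/mol unchanged, against -27.8 kcal/mol from the calculation, a gap of 2.6 kcal/mol, inside that rule's margin of 2.8 kcal/mol. By the class's rule the estimate is -30.4 kcal/mol plus 3.4 kcal/mol, or -27.0 kcal/mol: a gap of 0.8 kcal/mol to the computed -27.8 kcal/mol, inside that rule's margin of 0.9 kcal/mol; of the two the class's rule lands nearer.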